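What happens between this azide and this alkyne, and what barrier do I allow for on a next step of the same class?

Let us begin with what is drawn, `FC(F)(F)c1ccc([N:9]=[N+:8]=[N-:5])cc1.c1coc([C:7]#[CH:2])c1>>FC(F)(F)c1ccc(-[n:9]2[n:8][n:5][cH:2][c:7]2-c2ccco2)cc1`, and with the groups at the reacting atoms. In the azide `FC(F)(F)c1ccc([N:9]=[N+:8]=[N-:5])cc1`, N9 bears a benzene ring, and that ring carries a trifluoromethyl group at the position opposite N9. N8 is the central atom of the azide chain, with the formal positive charge, and N5 is the end of the chain, with the formal negative charge. In the alkyne `c1coc([C:7]#[CH:2])c1`, C7 bears a furan ring, joined through the ring carbon next to the oxygen. C2 is the other end of the triple bond and bears one hydrogen.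

As drawn, from left to right, this step is a 1,3-dipolar cycloaddition of an azide to an alkyne.

Two bonds form, N9-C7 and N5-C2. N9, the nitrogen with the benzene ring, joins C7, the carbon with the furan ring. N5, the unsubstituted end of the azide, joins C2, the carbon with the hydrogen. C7-C2 is a triple bond in the alkyne and a bond of the new ring in the product. The product `FC(F)(F)c1ccc(-[n:9]2[n:8][n:5][cH:2][c:7]2-c2ccco2)cc1` holds a new five-membered ring of three nitrogens and two carbons, a triazole. In that ring the benzene ring and the furan ring stand on the neighbouring atoms N9 and C7, and C2 bears its hydrogen beside N5.

Both barriers are electronic energies in the gas phase, counted from the complex of the two partners, on geometries from B3LYP-D3(BJ)/def2-SVP. This step's barrier reads 19.9 kcal/mol at B3LYP/def2-SVP and 21.9 kcal/mol at B3LYP-D3(BJ)/def2-SVP, a move by +2.0 kcal/mol. The moves of 93 steps computed alike in its class have the median -1.0 kcal/mol; eight of ten of those steps lie between -1.9 kcal/mol and +0.4 kcal/mol: this step lies over the upper end of that span. In size the class's median move, -1.0 kcal/mol, stays under the allowance, so the allowance matters more; on a next step computed alike the B3LYP/def2-SVP barrier and the class's median together estimate the barrier that B3LYP-D3(BJ)/def2-SVP would give, allowance 1.4 kcal/mol: among the steps counted the allowance covered eight of ten or more. If nothing is added, this step's barrier at B3LYP/def2-SVP is 2.0 kcal/mol off the one at B3LYP-D3(BJ)/def2-SVP; with the median added the sum reads 18.9 kcal/mol and misses by 3.0 kcal/mol: outside the allowance; on this step the median added makes the miss larger, not smaller. This step belongs to the 93 steps counted.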